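The diazo compound `Clc1ccc([CH:4]=[N+:1]=[N-:7])cc1` bears on its carbon end C4 one hydrogen and a para-chlorophenyl ring. C4 is doubly bonded to the central nitrogen N1, which carries the formal positive charge, and N1 is doubly bonded to the terminal nitrogen N7, which carries the formal negative charge. In the alkyne `CC[C:5]#[CH:9]`, C5 bears the ethyl group, C9 bears one hydrogen, and a triple bond joins the two. C4 and N7 are the ends that take up new bonds, and C5 and C9 are the alkyne carbons that receive them. Nothing in the drawing ties a given end to a given alkyne carbon, so two pairings are open.

On the path called substituted carbon at carbon, `Clc1ccc([CH:4]=[N+:1]=[N-:7])cc1.CC[C:5]#[CH:9]>>CC[C:5]1=[CH:9][N:7]=[N:1][C@H:4]1c1ccc(Cl)cc1`, C4-C5 and N7-C9 form. The carbon with the aryl ring becomes bonded to the carbon with the ethyl group, and N7 ends up on the carbon with the hydrogen. The product is `CCC1=CN=N[C@H]1c1ccc(Cl)cc1`. On the path called substituted carbon at nitrogen, `Clc1ccc([CH:4]=[N+:1]=[N-:7])cc1.CC[C:5]#[CH:9]>>CC[C:5]1=[CH:9][C@H:4](c2ccc(Cl)cc2)[N:1]=[N:7]1`, C4-C9 and N7-C5 form. Here the carbon with the aryl ring bonds to the alkyne carbon with the hydrogen, and N7 ends up on the carbon with the ethyl group. The product is `CC[C:5]1=[CH:9][C@H:4](c2ccc(Cl)cc2)[N:1]=[N:7]1`. Each path is one reaction step, and at each transition state the reacting atoms form a ring of five atoms. In both drawn products C4-N1 drops to a single bond and the triple bond C5-C9 becomes a double bond. The two rings differ in what stands next to C4: the ethyl-bearing C5 on the one path, the hydrogen-bearing C9 on the other.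

From these structures the forecaster reasoned that C4 would be the nucleophilic end of the dipole, with the largest coefficient in its high-lying occupied orbital. It reasoned that N7 would be the electrophilic end with the smaller coefficient. The forecaster thought, probably mistakenly, that the ethyl group would push density toward C5 and leave C9 with the larger lobe in the unoccupied orbital of the alkyne; an alkyl group usually pushes π density toward the far carbon, here C9. On the forecaster's premise, pairing large with large should put C4 onto C9 and N7 onto C5. The forecaster argued that the aryl group on C4 would make C9 the better partner for that carbon. The forecaster expected that the substituted carbon at nitrogen path would have the lower barrier.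

The setting, unless another is named: electronic energy, ωB97M-V/def2-TZVP//B3LYP-D3(BJ)/def2-SVP, the gas phase, with a barrier measured from the separated molecules. As to the two barriers, the blind forecast that the substituted carbon at nitrogen path would have the lower barrier does not hold: the barrier in electronic energy above the separated molecules at ωB97M-V/def2-TZVP//B3LYP-D3(BJ)/def2-SVP in the gas phase on the substituted carbon at carbon path, 17.1 kcal/mol, and that on the substituted carbon at nitrogen path, 16.9 kcal/mol, are about the same. The barrier in electronic energy above the separated molecules at ωB97M-V/def2-TZVP//B3LYP-D3(BJ)/def2-SVP in the gas phase of the substituted carbon at nitrogen path and that of the substituted carbon at carbon path lie 0.2 kcal/mol apart, which counts as about the same. The substituted carbon at nitrogen path and the substituted carbon at carbon path lie too close to name a winner.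

The transition states come next. By bond order is meant the Wiberg bond order in the IAO basis, by charge the IAO charge, at B3LYP-D3(BJ)/def2-SVP. In the calculation, the transition state is early in both paths. The two paths are about the same in the mean share of their change in bond order that the two forming bonds have made, the charge on C4 and the charge on N7, all at the transition state. The question that remains is how the two forming bonds of each path stand to one another. The synchronicity at the transition state of the substituted carbon at carbon path, 0.95, is larger than that at the transition state of the substituted carbon at nitrogen path, 0.89. At the transition state of the substituted carbon at carbon path, C4-C5 and N7-C9 are about equally far along.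

The alkyne carbons can be compared as well. They carry -0.26 e on C9 at the transition state of the substituted carbon at carbon path and -0.05 e on C5. The computed structure of the rival path has -0.26 e on C9 at the transition state of the substituted carbon at nitrogen path and -0.05 e on C5.

Next come the two ring products, and for them the calculation finds that the reaction energy in electronic energy between the separate, relaxed molecules of the two sides at ωB97M-V/def2-TZVP//B3LYP-D3(BJ)/def2-SVP in the gas phase on the substituted carbon at carbon path, -53.0 kcal/mol, and that on the substituted carbon at nitrogen path, -53.4 kcal/mol, are about the same. A further computed pair of barriers completes the comparison: the barrier in electronic energy above the separated molecules at B3LYP-D3(BJ)/def2-SVP in the gas phase on the substituted carbon at carbon path, 13.6 kcal/mol, and that on the substituted carbon at nitrogen path, 13.5 kcal/mol, are about the same.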